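The reaction `[N-:9]=[N+:6]=[O:3].CC[C:2](C(=O)OC)=[CH2:1]>>CC[C@:2]1(C(=O)OC)[O:3][N:6]=[N:9][CH2:1]1` calls for two new bonds, O3-C2 and N9-C1. The step drawn here, read from left to right, is a 1,3-dipolar cycloaddition of nitrous oxide to an alkene. Nitrous oxide is a chain of three atoms with N6 in the middle. As drawn, N6 carries the formal positive charge, the terminal nitrogen N9 carries the formal negative charge, and the terminal oxygen O3 is uncharged and doubly bonded to N6. In the alkene, C2 and C1 share the double bond. C1 is a methylene end, whereas C2 bears an ethyl group and a methyl ester group and has no hydrogen. O3 bonds to this substituted carbon C2, and N9 bonds to the methylene end C1. O3-N6 drops to a single bond, and C2-C1 drops to a single bond. What is new in the product is an uncharged five-membered ring of O3, N6, N9, C1 and C2, in which C2 is a stereocentre bearing O3, C1, the ethyl group and the ester group. Geometries from B3LYP-D3(BJ)/def2-SVP; on them electronic energies in the gas phase, barriers from the separated molecules. This step's barrier is 31.0 kcal/mol at M06-2X/def2-TZVP and 27.9 kcal/mol at ωB97M-V/def2-TZVP: it moves by -3.1 kcal/mol. That move has a median of -3.1 kcal/mol in its class (79 steps computed alike) and runs from -3.5 kcal/mol to -2.7 kcal/mol in eight of ten: this step lies inside that span. What carries over to a next step computed alike is the barrier at M06-2X/def2-TZVP plus the class's median, with an allowance of 0.4 kcal/mol, as an estimate of the barrier at ωB97M-V/def2-TZVP: it held in eight of ten or more of these steps. Taken as it is, this step's barrier at M06-2X/def2-TZVP misses the one at ωB97M-V/def2-TZVP by 3.1 kcal/mol; the class's median added gives a sum of 27.9 kcal/mol, 0.0 kcal/mol away: within the allowance. The 79 steps counted include this step.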